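Start with the two molecules as drawn. The five-membered ring `o1[cH:2][cH:8][cH:9][cH:5]1` has one oxygen, and that oxygen is bonded to both C2 and C5; C8 and C9 lie between these two carbons. The six-membered ring `O=C1C=CC(=O)[CH:6]=[C:3]1Cl` carries two carbonyl groups. Its reacting double bond is C3-C6: C3 bears the chlorine and sits next to one carbonyl carbon, while C6 bears a hydrogen and sits next to the other.

What must change to reach `O=C1C=CC(=O)[C@H:6]2[C@H:5]3O[C@H:2]([CH:8]=[CH:9]3)[C@@:3]12Cl`? C2-C3 forms and C5-C6 forms. C2-C8 drops to a single bond, C9-C5 drops to a single bond, and C3-C6 drops to a single bond. C8-C9 rises to a double bond. The oxygen stays bonded to C2 and C5 and bridges the new ring of the product.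

What does the saddle point look like? There the reacting atoms form a ring of six atoms, and its shape is exo. This saddle point and the minima on both sides were optimised at B3LYP-D3(BJ)/def2-SVP; every other level named below is a single point on those geometries.

Which convention do the energies carry? As a ground rule, what follows is electronic energy at B3LYP-D3(BJ)/def2-SVP in the gas phase wherever nothing else is named, with each barrier counted from the separated molecules.

How far does the barrier of this one step differ from level to level? Two of the other levels share their first name and are taken one basis set after the other; the remaining level comes behind them. To begin, going from B3LYP-D3(BJ)/def2-SVP to M06-2X/6-31G(d)//B3LYP-D3(BJ)/def2-SVP, in electronic energy in the gas phase, moves the barrier, counted from the separated molecules, by 0.2 kcal/mol, which counts as about the same.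

And with the other basis set? Here going from B3LYP-D3(BJ)/def2-SVP to M06-2X/6-311+G(d,p)//B3LYP-D3(BJ)/def2-SVP, in electronic energy in the gas phase, moves the barrier, counted from the separated molecules, by 0.4 kcal/mol, which counts as about the same.

What of the remaining level? In this case going from B3LYP-D3(BJ)/def2-SVP to PBE0-D3(BJ)/def2-SVP//B3LYP-D3(BJ)/def2-SVP, in electronic energy in the gas phase, lowers the barrier, counted from the separated molecules, by 4.5 kcal/mol.

How high, then, is the barrier itself at each level? At the geometry's own level the calculation finds a barrier in electronic energy above the separated molecules at B3LYP-D3(BJ)/def2-SVP in the gas phase that comes to 14.2 kcal/mol. The single point that comes next yields a barrier in electronic energy above the separated molecules at M06-2X/6-31G(d)//B3LYP-D3(BJ)/def2-SVP in the gas phase that comes to 14.1 kcal/mol. Its partner has a barrier in electronic energy above the separated molecules at M06-2X/6-311+G(d,p)//B3LYP-D3(BJ)/def2-SVP in the gas phase that comes to 14.6 kcal/mol. The list of barriers closes with a barrier in electronic energy above the separated molecules at PBE0-D3(BJ)/def2-SVP//B3LYP-D3(BJ)/def2-SVP in the gas phase that comes to 9.7 kcal/mol.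

What separates the two sides of the step? Computed at the geometry's own level is a reaction energy in electronic energy between the separate, relaxed molecules of the two sides at B3LYP-D3(BJ)/def2-SVP in the gas phase that comes to -5.3 kcal/mol. Then comes a reaction energy in electronic energy between the separate, relaxed molecules of the two sides at M06-2X/6-31G(d)//B3LYP-D3(BJ)/def2-SVP in the gas phase that comes to -11.0 kcal/mol. Beside it stands a reaction energy in electronic energy between the separate, relaxed molecules of the two sides at M06-2X/6-311+G(d,p)//B3LYP-D3(BJ)/def2-SVP in the gas phase that comes to -9.8 kcal/mol. The final entry is a reaction energy in electronic energy between the separate, relaxed molecules of the two sides at PBE0-D3(BJ)/def2-SVP//B3LYP-D3(BJ)/def2-SVP in the gas phase that comes to -14.1 kcal/mol.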